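`Cl[C:8][F:9].COC(OC)[SiH:5](C)C`

Let us read the structures together, class, and take the small partner to begin with. Its carbon, C8, carries two atoms, a chlorine and the fluorine F9, and you see no hydrogen on it. The other partner is built around the silicon Si5. Si5 holds two methyl groups, the hydrogen H5 and a carbon, and that carbon in turn bears two methoxy groups and one hydrogen of its own. The groups next to the reacting atoms are therefore halogens on the carbon side, and methyls plus that dimethoxy carbon on the silicon side. Here is the step as drawn: `Cl[C:8][F:9].COC(OC)[SiH:5](C)C>>COC(OC)[Si:5](C)(C)[C@H:8](Cl)[F:9]`. The step drawn here, read from left to right, is an insertion of a singlet carbene into the Si-H bond of a hydrosilane.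

Compare the two sides and you can name what must change. On the right C8 holds four different atoms: chlorine, F9, the former H5 and Si5. C8-Si5 forms, C8-H5 forms and Si5-H5 breaks. That makes two bonds forming and one breaking. The chlorine, F9, both methyl groups and the dimethoxy carbon stay where they are drawn, on C8 and on Si5.

These three bonds are what we follow from the reactant end to the product end, and you need two conventions for that. Keep in mind that unless something else is named, an energy here is an electronic energy at B3LYP-D3(BJ)/def2-SVP in the gas phase and a barrier is counted from the complex of the two partners. As for the bonds, the charges are IAO charges and the bond orders are of Wiberg's kind, in the IAO basis. Along the path the bonds change in one stage.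

Put your eye on C8-Si5 and on Si5-H5 now. Once 26% of the stretch of the path in which the bonds change lies behind, the electronic energy at B3LYP-D3(BJ)/def2-SVP in the gas phase has come to 4.0 kcal/mol above the complex of the two partners; C8-Si5 measures 2.72 Å (bond order 0.13), C8-H5 measures 2.02 Å (0.13), Si5-H5 measures 1.50 Å (0.80). Where does the transition state lie? The transition state is reached at 61% of the stretch of the path in which the bonds change. How high is it? In the calculation it comes out as a 7.0 kcal/mol barrier at B3LYP-D3(BJ)/def2-SVP in the gas phase, in electronic energy, above the complex of the two partners. Beside that stands a 7.8 kcal/mol barrier at ωB97M-V/def2-TZVP//B3LYP-D3(BJ)/def2-SVP in the gas phase, in electronic energy, above the complex of the two partners. And is the transition state early or late? At the transition state the three forming and breaking bonds stand, on average, at 38% of their change in bond order; under 40% counts as early and over 60% as late, so it is early; the per cent of the stretch measures something else, the place on the way.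

The bonds to read now are C8-H5 and Si5-H5. Once 98% of the stretch of the path in which the bonds change lies behind, the electronic energy at B3LYP-D3(BJ)/def2-SVP in the gas phase has come to 25.6 kcal/mol below the complex of the two partners; C8-Si5 measures 2.03 Å (bond order 0.74), C8-H5 measures 1.12 Å (0.91), Si5-H5 measures 2.13 Å (0.04). The path goes on beyond the point at 98% of that stretch: the energy there is still 44.0 kcal/mol above the minimum at the product end of the path. The step as drawn carries a reaction energy of -69.6 kcal/mol at B3LYP-D3(BJ)/def2-SVP in the gas phase, in electronic energy, between the minima at the two ends of the path.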